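`C[c:6]1[n:2][cH:1][cH:7][n:9][n:5]1.FC(F)(F)[CH:4]=[CH2:8]`

C6-C8 and C7-C4 are the two bonds to be made in `C[c:6]1[n:2][cH:1][cH:7][n:9][n:5]1.FC(F)(F)[CH:4]=[CH2:8]>>C[C@@:6]12[N:2]=[CH:1][C@@H:7]([N:9]=[N:5]1)[C@H:4](C(F)(F)F)[CH2:8]2`. The step drawn here, read from left to right, is a Diels-Alder reaction of an azine with an alkene.

What are the two partners? The azine `C[c:6]1[n:2][cH:1][cH:7][n:9][n:5]1` is a six-membered ring of three nitrogen atoms, N2, N5 and N9, and three carbon atoms, C1, C6 and C7, with N5 and N9 adjacent. The alkene `[CH2:8]=[CH:4]C(F)(F)F` has two carbons, C4 and C8, joined by a double bond.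

What sits at the reacting atoms? C6 carries a methyl group and C7 a hydrogen, and these two atoms stand opposite each other in the ring. C4 carries the trifluoromethyl group and a hydrogen, and C8 is a methylene end.

What is the product? `C[C@@:6]12[CH2:8][C@@H:4](C(F)(F)F)[C@@H:7]([CH:1]=[N:2]1)[N:9]=[N:5]2` is a single bicyclic molecule with C6 and C7 as its bridgeheads. Three bridges of two atoms each join them: N2 and C1, N5 and N9, C8 and C4.

Which bonds are gone? No pair of atoms bonded in the reactants comes apart. C8-C4 drops to a single bond. C6-N5, C6-N2, N9-C7 and C1-C7 each drop to a single bond. N5-N9 rises to a double bond, and N2-C1 rises to a double bond.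

A reaction energy is the difference between the separate, relaxed molecules of the two sides; electronic energies in the gas phase are used throughout; the two levels differ in how the energy is computed, not in the structures: the geometries are those of B3LYP-D3(BJ)/def2-SVP. From B3LYP-D3(BJ)/def2-SVP to ωB97M-V/def2-TZVP this step's reaction energy goes from -17.6 kcal/mol to -20.7 kcal/mol, a shift of -3.1 kcal/mol. Over 586 counted steps of this class, the same change of level shifts the reaction energy by -3.8 kcal/mol in the median, by -5.1 kcal/mol to -2.7 kcal/mol in eight of ten; this step, one of those counted, lies inside that span. For a further step of this class, the reaction energy at ωB97M-V/def2-TZVP is estimated as the one at B3LYP-D3(BJ)/def2-SVP less 3.8 kcal/mol, usually to within 1.3 kcal/mol, as far as that span reaches from the median; such a margin covers the move from one level to the other and says nothing of the error left at the second. Applied to this step, the rule turns -17.6 kcal/mol into -21.4 kcal/mol (less 3.8 kcal/mol); the value computed at ωB97M-V/def2-TZVP is -20.7 kcal/mol; the difference, 0.7 kcal/mol, is inside the margin.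

How often such an estimate holds was counted on some computed cases of the class; for further cases it may hold less often.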